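`COC[N:6]=[N+:1]=[N-:2].C[C:4]#[C:5]C(F)F`

Look at what stays the same in both reactions. The azide is the same molecule each time, `COC[N:6]=[N+:1]=[N-:2]`, with its methoxymethyl group on N6 and N1 in the middle of the nitrogen chain. The alkyne keeps its methyl group on C4 each time. Here is the difluoromethyl reaction as drawn: `COC[N:6]=[N+:1]=[N-:2].C[C:4]#[C:5]C(F)F>>COC[n:6]1[n:1][n:2][c:5](C(F)F)[c:4]1C`. Can you read it off? N6 bonds to C4, N2 bonds to C5, and a ring of five atoms closes, holding N6, N1, N2, C5 and C4. In the product, the methyl group stays on C4 and the group from C5 stays on C5.

So what changes? One group, the one on C5. You have difluoromethyl in `C[C:4]#[C:5]C(F)F` and 2-furyl in `C[C:4]#[C:5]c1ccco1`. Where does that group sit relative to the reacting atoms? C5 takes on one of the two new bonds, and the varied group is attached directly to that atom.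

That leaves you with some open questions. What happens to the barrier? What happens at the bond on C5, and at the bond on the other carbon? Where does the step end?

You need a common setting for the energies. The setting, unless another is named: electronic energy, ωB97M-V/def2-TZVP//B3LYP-D3(BJ)/def2-SVP, the gas phase, with a barrier measured from the complex of the two partners. Now take the barrier. In the calculation, from the difluoromethyl member to the 2-furyl member the barrier in electronic energy above the complex of the two partners at ωB97M-V/def2-TZVP//B3LYP-D3(BJ)/def2-SVP in the gas phase goes up by 1.4 kcal/mol, from 23.2 kcal/mol to 24.6 kcal/mol.

Next, you look inside each transition state. The bond orders are of Wiberg's kind, in the IAO basis, at B3LYP-D3(BJ)/def2-SVP. Start with N2-C5, the new bond on the carbon that carries the varied group, and hold it against N6-C4. How do these two stand in the difluoromethyl member? N2-C5 and N6-C4 are about equally far along at the transition state of the difluoromethyl member. And in the 2-furyl member? At the transition state of the 2-furyl member, N2-C5 and N6-C4 are about equally far along.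

Where does the saddle point sit on the path? The transition state is early in both members. How far have the bonds come, and how evenly? The two members are about the same in the mean share of their change in bond order that the two forming bonds have made, the share of its change in bond order that N6-C4 has made, the share of its change in bond order that N2-C5 has made and the synchronicity, all at the transition state.

Now go to the end of the path, where the ring has closed. The reaction energy in electronic energy between the minima at the two ends of the path at ωB97M-V/def2-TZVP//B3LYP-D3(BJ)/def2-SVP in the gas phase for the 2-furyl member, -67.0 kcal/mol, is higher than that for the difluoromethyl member, -70.4 kcal/mol.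

Finally, put two further numbers side by side and compare them with the barriers you have already seen. One is a barrier for the difluoromethyl member of 20.0 kcal/mol in electronic energy above the complex of the two partners at B3LYP-D3(BJ)/def2-SVP in the gas phase. The other is a barrier for the 2-furyl member of 21.4 kcal/mol in electronic energy above the complex of the two partners at B3LYP-D3(BJ)/def2-SVP in the gas phase.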